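`CC(=O)[CH:1]=[N+:4]=[N-:9].Clc1ccc(C[C:6]#[CH:8])cc1`

The question: trace this step along its path and state where its transition state lies and how high its barrier stands.

The bonds change in a ring of five atoms, C1, N4 and N9 from one partner and C6 and C8 from the other, in the reaction `CC(=O)[CH:1]=[N+:4]=[N-:9].Clc1ccc(C[C:6]#[CH:8])cc1>>CC(=O)[C@H:1]1[N:4]=[N:9][CH:8]=[C:6]1Cc1ccc(Cl)cc1`. As drawn, from left to right, this step is a 1,3-dipolar cycloaddition of a diazo compound to an alkyne.

In the diazo partner, C1 carries one hydrogen and an acetyl group and is joined to N4, which is joined to the terminal N9; N4 bears the positive formal charge and N9 the negative one. In the alkyne partner, C8 is the terminal carbon with its hydrogen, and C6 carries a methylene group that links it to a para-chlorophenyl ring. Two bonds form: C1-C6 closes one side of the ring and N9-C8 closes the other. These new bonds join the ends of the diazo unit, C1 and N9, to the two carbons of the alkyne, C6 and C8. C1-N4 is drawn double in the diazo unit and single in the ring, and C6-C8 is drawn triple in the alkyne and double in the ring. In the ring as drawn, C1 keeps its acetyl group and its hydrogen, C6 keeps the methylene group, C8 keeps its hydrogen, and N4 and N9 lie between C1 and C8.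

The account now turns to the path itself. Here the level is B3LYP-D3(BJ)/def2-SVP in the gas phase, energies are told in electronic energy and a barrier is measured from the complex of the two partners, save where something else is named. Bond orders are Wiberg bond orders in the IAO basis. The path runs in one stage.

The pairs to look at are C1 with C6 and N9 with C8: once 26% of the stretch of the path in which the bonds change lies behind, the electronic energy at B3LYP-D3(BJ)/def2-SVP in the gas phase has come to 20.6 kcal/mol above the complex of the two partners; C1-C6 measures 2.37 Å (bond order 0.20), N9-C8 measures 2.26 Å (0.23).

Where does the transition state lie? The transition state lies at 34% of the stretch of the path in which the bonds change.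

How far have the two forming bonds come there? At the transition state the two forming bonds stand, on average, at 29% of their change in bond order; under 40% counts as early and over 60% as late, so it is early; the per cent of the stretch measures something else, the place on the way.

In this structure the carbonyl group on C1 is s-trans, its oxygen on the side of its bond to C1 away from the double bond C1-N4.

How high is the barrier? The calculation gives a 21.6 kcal/mol barrier above the complex of the two partners, in electronic energy at B3LYP-D3(BJ)/def2-SVP in the gas phase. Beside it stands a 24.6 kcal/mol barrier above the complex of the two partners, in electronic energy at ωB97M-V/def2-TZVP//B3LYP-D3(BJ)/def2-SVP in the gas phase.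

Turn again to C1-C6 and N9-C8: once 98% of the stretch of the path in which the bonds change lies behind, the electronic energy at B3LYP-D3(BJ)/def2-SVP in the gas phase has come to 32.7 kcal/mol below the complex of the two partners; C1-C6 measures 1.56 Å (bond order 0.96), N9-C8 measures 1.54 Å (1.03).

From the point at 98% of that stretch the energy has 7.3 kcal/mol yet to fall to the minimum at the product end of the path. The calculation finds a reaction energy of -40.0 kcal/mol between the minima at the two ends of the path, in electronic energy at B3LYP-D3(BJ)/def2-SVP in the gas phase.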